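The bonds at stake in `C[C:8]1(C)[C:7](=O)[O:2][C@@H:3]1c1ccc(Br)cc1>>C[C:8](C)=[C:7]=O.Brc1ccc([CH:3]=[O:2])cc1` are C8-C3, O2-C7, C8-C7 and C3-O2. The step drawn here, read from left to right, is a [2+2] cycloreversion of a beta-lactone to a ketene and a carbonyl compound.

What is the reactant made of? The reactant `C[C:8]1(C)[C:7](=O)[O:2][C@@H:3]1c1ccc(Br)cc1` holds a ring of four atoms, linked C8 to C7, C7 to O2, O2 to C3 and C3 to C8.

What does each ring atom carry? C7 is a carbonyl carbon, with a double bond to an oxygen outside the ring, and its single bond to O2 completes the ester link. O2 has no neighbours beyond C7 and C3. C8 is a quaternary carbon that bears two methyl groups and no hydrogen. C3 bears one hydrogen and a para-bromophenyl ring, and it is the one stereocentre drawn. The bromine stands para to C3 on that aryl ring, and no bond of the aryl ring changes.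

Which bonds are lost? C8-C3 breaks and O2-C7 breaks. These two ring bonds share no atom, so the ring splits into two fragments of two ring atoms each: C8 with C7, and C3 with O2. No bond forms between atoms that are unbonded in the reactant.

What is new in the products? C8-C7 rises to a double bond, and C3-O2 rises to a double bond. In the ketene `C[C:8](C)=[C:7]=O`, C7 now bears double bonds to C8 and to its oxygen. In the aldehyde `[O:2]=[CH:3]c1ccc(Br)cc1`, C3 now bears a double bond to O2, and the stereocentre is gone.

Barriers from the reactant at its lowest located minimum, in electronic energy, in the gas phase, on geometries optimised at B3LYP-D3(BJ)/def2-SVP. This step's barrier reads 50.9 kcal/mol at B3LYP/def2-SVP and 51.3 kcal/mol at B3LYP-D3(BJ)/def2-SVP, a move by +0.4 kcal/mol. In its class, 161 steps computed alike, the same change comes to -0.6 kcal/mol in the median and to between -1.1 kcal/mol and 0.0 kcal/mol in eight of ten: this step lies over the upper end of that span. A next step of this class computed alike: its barrier at B3LYP/def2-SVP plus the class's median, give or take 0.6 kcal/mol, is what to expect at B3LYP-D3(BJ)/def2-SVP: it held in eight of ten or more of these steps. This step's own sum, 50.3 kcal/mol, misses its barrier at B3LYP-D3(BJ)/def2-SVP by 1.0 kcal/mol: more than the allowance. This step's barrier is better taken from ωB97M-V/def2-TZVP, which on the same geometries gives 60.1 kcal/mol.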